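How high is the barrier when this alkyne meets cyclohexyl azide, and how long are the two forming bonds at the transition state?

Let us begin with the drawn structures and read them slowly. `N(S(=O)(=O)c1cc2c(cccc2)cc1)CC1CCN(CC1)C[C:2]#[CH:8].C1CCCCC1[N:7]=[N+:5]=[N-:4]>>[n:7]1(C2CCCCC2)[n:5][n:4][c:2](CN2CCC(CNS(c3cc4c(cccc4)cc3)(=O)=O)CC2)[cH:8]1`

On the left stands the substrate, whose alkyne is the pair C2 and C8. C8 carries one hydrogen, and C2 is joined to a methylene group on the ring nitrogen. At the other end of the substrate sit the sulfonyl group and the two fused rings of the naphthalene. Beside it stands the cyclohexyl azide, a chain of three nitrogens: N7 bears the cyclohexyl ring, N5 is the middle atom and N4 is the terminal one. The azide is drawn with a formal positive charge on N5 and a formal negative charge on N4. On the right, the two molecules have become one. C8-N7 is a new bond, C2-N4 is another, and the product carries a triazole ring.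

In kind, the step is a cycloaddition of an azide to a terminal alkyne that gives the 1,4-triazole.

Before any numbers, take the position of somebody who has only these drawings. The forecaster was shown the drawings, the bonds that change, the method and what was asked, and no number.

The forecaster judged that neither partner would be activated. It thought the alkyne would have no conjugating or strongly withdrawing group to help it. The forecaster judged the cyclohexyl group to be a simple electron-releasing alkyl group. The distant sulfonamide and naphthalene groups should do little to the reacting atoms. The main cost should be the bending of both azide and alkyne away from linearity. The forecaster expected early bonding to repay that cost only in part. Loss of the favourable contacts between the partners should add to the barrier as well.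

For the lengths, the forecaster pictured C8 as the exposed end of the alkyne. It expected C8 to come closer to N7 for that reason. With its substituent, C2 should form a slightly longer bond to N4. The forecaster concluded with one figure for the barrier and one length for each forming bond.

Now to the calculation. The energies and geometries were taken from the neural network potential OrbMol v2. The potential stands in for ωB97M-V with def2-TZVPD. A small network trained on related steps at the potential's target DFT level corrected geometries and energies alike. Counting starts at the partners' complex, in gas-phase electronic energy.

The step as a whole carries a -75.7 kcal/mol reaction energy from the first minimum to the last. Between the two sides stands the saddle point, with a 22.7 kcal/mol barrier. The blind forecast of 23.0 kcal/mol for the barrier ended up 0.3 kcal/mol too high. The start is one located arrangement of the partners, in one conformer, which need not be the lowest.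

Your second question needs the bonds. Charges and Wiberg bond orders stem from GFN2-xTB. The two forming bonds show a C8-N7 bond order of 0.24 at the transition state and a C2-N4 bond order of 0.24. The two alkyne carbons have a C8-C2 bond order of 2.60. The azide chain shows an N7-N5 bond order of 1.49 and an N5-N4 bond order of 2.06.

The new ring in the product gives a yardstick, with C8-N7 measuring 1.35 Å in the path's last minimum and C2-N4 measuring 1.36 Å at the path's product end.

Now the distances you asked about. The computed saddle point shows C8-N7 of length 2.14 Å. The guess of 2.12 Å for C8-N7 proved 0.02 Å too short. Its partner bond shows C2-N4 measuring 2.20 Å in the transition structure. The guess of 2.20 Å for C2-N4 proved right to the printed digit.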